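`Br[C:9]([CH:8]=[CH2:2])=[CH2:6].COC(=O)[CH:5]=[O:3]`

Let us start with the one thing we change: the group on C5. The diene `C=CC(=C)Br` stays as it is in both reactions. Its partner is `COC(=O)[CH:5]=[O:3]` in the one, with a methoxycarbonyl group on C5, and `[O:3]=[CH:5]C1CC1` in the other, with a cyclopropyl group on C5. We draw the methoxycarbonyl reaction in full, `Br[C:9]([CH:8]=[CH2:2])=[CH2:6].COC(=O)[CH:5]=[O:3]>>COC(=O)[C@@H:5]1[CH2:6][C:9](Br)=[CH:8][CH2:2][O:3]1`, and the atoms carry the same labels in the cyclopropyl reaction.

Now we read the bonds off the board. C6-C5 forms and C2-O3 forms, so a ring of six atoms closes. C9-C8 rises to a double bond, while C6-C9, C8-C2 and C5-O3 each drop to a single bond. The varied group stands directly on a reacting atom: C5 takes on the new bond to C6, and its bond to O3 drops to a single bond.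

That leaves us with open questions. How high is the barrier with each group? How far has C6-C5 come at each transition state? What about C2-O3, the other new bond? How evenly do the bonds change, and where does each reaction end?

We begin with the energies. The level is ωB97M-V/def2-TZVP//B3LYP-D3(BJ)/def2-SVP in the gas phase and the energies are given in electronic energy, unless something else is named; a barrier is counted from the separated molecules. Each member's transition state is the exo one; the endo paths are not compared here. For our pair, from the cyclopropyl member to the methoxycarbonyl member the barrier in electronic energy above the separated molecules at ωB97M-V/def2-TZVP//B3LYP-D3(BJ)/def2-SVP in the gas phase goes down by 10.2 kcal/mol, from 28.7 kcal/mol to 18.5 kcal/mol.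

Next we turn to the two transition states. For this we need a yardstick: by bond order is meant the Wiberg bond order in the IAO basis, at B3LYP-D3(BJ)/def2-SVP. C5 carries the group we changed. The bond to ask about next is C6-C5. How far has it come in each member? The share of its change in bond order that C6-C5 has made at the transition state of the methoxycarbonyl member, 40%, is smaller than that at the transition state of the cyclopropyl member, 46%.

Then we move across the ring to C2-O3, which joins the terminal carbon C2 of the diene to the oxygen. What do this bond and the mean of the two new bonds look like? The two members are about the same in the mean share of their change in bond order that the two forming bonds have made and the share of its change in bond order that C2-O3 has made, all at the transition state. Within the methoxycarbonyl member, how do the two new bonds stand against each other? At the transition state of the methoxycarbonyl member, C6-C5 and C2-O3 are about equally far along. And how evenly do the bonds change in each member? The synchronicity at the transition state of the methoxycarbonyl member, 0.98, is larger than that at the transition state of the cyclopropyl member, 0.90.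

Now the end of the step: the products `COC(=O)[C@@H:5]1[CH2:6][C:9](Br)=[CH:8][CH2:2][O:3]1` and `Br[C:9]1=[CH:8][CH2:2][O:3][C@@H:5](C2CC2)[CH2:6]1`, each a ring with bromine on C9 and the varied group on C5. For these products, the reaction energy in electronic energy between the separate, relaxed molecules of the two sides at ωB97M-V/def2-TZVP//B3LYP-D3(BJ)/def2-SVP in the gas phase for the cyclopropyl member, -25.8 kcal/mol, is higher than that for the methoxycarbonyl member, -33.7 kcal/mol.

One last look goes to the method that optimised the structures. What pair of barriers does it give by itself? The barrier in electronic energy above the separated molecules at B3LYP-D3(BJ)/def2-SVP in the gas phase for the cyclopropyl member, 23.9 kcal/mol, is higher than that for the methoxycarbonyl member, 12.2 kcal/mol.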